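Two nitrogens and two carbonyl carbons alternate in one ring. I write the step out: `O=[C:3]1[N:4](CCC(F)(F)F)[C:8](=O)[N:6]1CCC(F)(F)F>>O=[C:3]=[N:4]CCC(F)(F)F.O=[C:8]=[N:6]CCC(F)(F)F`. The ring has four atoms. N4 and N6 each carry a chain of two methylene groups that ends in a trifluoromethyl group. C3 and C8 each carry a carbonyl oxygen. In the ring, C3 is joined to N4 and N6, and C8 is joined to the same two nitrogens.

As drawn, from left to right, this step is an uncatalysed cycloreversion of an isocyanate dimer (a 1,3-diazetidine-2,4-dione), computed in the gas phase.

Now I read the changes off the drawing. N4-C8 breaks. C3-N6 breaks. N4-C3 rises to a double bond, and N6-C8 rises to a double bond. Each product keeps one carbon and one nitrogen of the ring.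

That leaves my questions. How high is the saddle point? What happens to that number as I go from one kind of energy to the next? Where does the step end?

I fix my ground: the level is ωB97M-V/def2-TZVP//B3LYP-D3(BJ)/def2-SVP in the gas phase, the energies are given in electronic energy and a barrier is counted from the reactant at its lowest located minimum, unless something else is named.

I start from the bare electronic energy, and the step needs a barrier of 36.6 kcal/mol at ωB97M-V/def2-TZVP//B3LYP-D3(BJ)/def2-SVP in the gas phase, in electronic energy, above the reactant at its lowest located minimum. In the next kind of energy, the step needs a barrier of 34.5 kcal/mol at ωB97M-V/def2-TZVP//B3LYP-D3(BJ)/def2-SVP in the gas phase, in electronic energy with zero-point energy, above the reactant at its lowest located minimum. In the kind after that, I write down a barrier of 34.7 kcal/mol at ωB97M-V/def2-TZVP//B3LYP-D3(BJ)/def2-SVP in the gas phase, in enthalpy, above the reactant at its lowest located minimum.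

Now I turn to free energy. The free energy of activation is the free-energy difference between the saddle point and the reactant, the quantity that enters the rate of a step. With harmonic modes throughout, I write down a barrier of 33.6 kcal/mol at ωB97M-V/def2-TZVP//B3LYP-D3(BJ)/def2-SVP in the gas phase, in free energy (harmonic, 1 atm), above the reactant at its lowest located minimum. The low modes come next, and I treat them after Grimme. The step then shows a barrier of 33.9 kcal/mol at ωB97M-V/def2-TZVP//B3LYP-D3(BJ)/def2-SVP in the gas phase, in free energy (low modes after Grimme, 1 atm), above the reactant at its lowest located minimum.

The standard state is my last change, and I move to the molar one. The harmonic treatment now gives a barrier of 33.6 kcal/mol at ωB97M-V/def2-TZVP//B3LYP-D3(BJ)/def2-SVP in the gas phase, in free energy (harmonic, 1 M), above the reactant at its lowest located minimum. The Grimme treatment now gives a barrier of 33.9 kcal/mol at ωB97M-V/def2-TZVP//B3LYP-D3(BJ)/def2-SVP in the gas phase, in free energy (low modes after Grimme, 1 M), above the reactant at its lowest located minimum.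

I finish at the far end of the path, with the two separate products.

The step carries a 9.4 kcal/mol reaction energy at ωB97M-V/def2-TZVP//B3LYP-D3(BJ)/def2-SVP in the gas phase, in electronic energy, between the minima at the two ends of the path.

The geometry level shows a 6.0 kcal/mol reaction energy at B3LYP-D3(BJ)/def2-SVP in the gas phase, in electronic energy, between the minima at the two ends of the path.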